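`COC(=O)O[C:4]1=[C:6](C)[CH2:8]S[CH2:7]1>>COC(=O)O[c:4]1[c:6](C)[cH:8]s[cH:7]1.[H][H]`

`CO[C:4]1=[C:6](C)[CH2:8]S[CH2:7]1>>CO[c:4]1[c:6](C)[cH:8]s[cH:7]1.[H][H]`

Read from left to right, both reactions drawn here are of one class: each is a loss of dihydrogen from a five-membered ring (a 1,4-elimination across the ring).

One group on C4 is all that separates the two drawings: the methoxycarbonyloxy member carries a methoxycarbonyloxy group there, and the methoxy member carries a methoxy group. Each group is attached to the ring through an oxygen. Each reactant is a five-membered ring of four carbons and one sulfur. Going round the ring from the sulfur in both members, C7 is a methylene carbon, C4 carries the changed group, C6 carries a methyl group, and C8 is the other methylene carbon, which closes back onto the sulfur. The ring double bond is C6-C4. Each methylene carbon gives up one hydrogen: H8 comes from C8 and H7 from C7. So H8-C8 breaks, C7-H7 breaks, and H8-H7 forms. C6-C4 drops to a single bond, while C8-C6 and C4-C7 each rise to a double bond. The changed group sits on C4, which has no hydrogen to give up. C4 stands next to C7, and C8 is two bonds away from C4, through C6. Each member gives dihydrogen and a thiophene with the changed group on C4, the methyl group on C6, and one hydrogen on each of C7 and C8.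

The numbers compared are barriers at B3LYP-D3(BJ)/def2-SVP in the gas phase; at 1.0 kcal/mol or less a gap counts as too close to call; each structure is optimised at B3LYP-D3(BJ)/def2-SVP, and the harmonic frequencies are computed on it at the same level; a barrier means, for both members, the height above the reactant at its lowest located minimum; the free energies are for 298.15 K, each molecule taken as an ideal gas at 1 atm.

The methoxycarbonyloxy member's barrier stands at 61.9 kcal/mol and the methoxy member's at 60.3 kcal/mol in electronic energy: the methoxy member has the lower barrier, by 1.6 kcal/mol.

In free energy the calculation gives 57.6 kcal/mol for the methoxycarbonyloxy member and 56.1 kcal/mol for the methoxy member; the gap is 1.5 kcal/mol, and the lower barrier is the methoxy member's.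

The barriers move by -4.3 kcal/mol for the methoxycarbonyloxy member and by -4.2 kcal/mol for the methoxy member between electronic energy and free energy; the gap between the two, counted as the methoxy member's barrier less the methoxycarbonyloxy member's, changes from -1.6 kcal/mol to -1.5 kcal/mol, by 0.1 kcal/mol.

Across 245 counted pairs of 213 reactions in this class, the median size of a barrier's move is 4.0 kcal/mol, that of a gap's move 0.3 kcal/mol; 0.6 kcal/mol or less is the move of eight gaps in ten; the order that is called in electronic energy, in 72 pairs, stands in free energy in 52, is turned round in none and is too close to call in 20; this pair is one of those counted.

If a further pair of this class is in question, carry the gap over from electronic energy to free energy unchanged and allow 0.6 kcal/mol, which covers eight cases of ten; the barriers themselves move at least twice as far: 4.0 kcal/mol in the median against 0.3 kcal/mol; what is counted is what the change of the kind of energy does to a pair's gap, not the error of the harmonic treatment.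

Worked on this pair: a move of 0.1 kcal/mol, within the allowance of 0.6 kcal/mol; the pair's order holds: the methoxy member has the lower barrier in electronic energy and in free energy.

How often such an estimate holds was counted on some computed cases of the class; for further cases it may hold less often.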